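Which bonds have to be made and broken in `N#[C:8]/[C:7](=[CH:6]/N)[NH2:9]>>N#[C:8][CH:6](N)[C-:7]=[NH2+:9]`? The class of this step gathers steps that start from one molecule, drawn from a public data set and recomputed at one level, in each of which, as here, a carbon-carbon bond forms, a carbon-carbon bond breaks, a carbon-nitrogen single bond becomes a double bond and a carbon-carbon double bond becomes a single bond. The class takes in which changing bonds share an atom and leaves out all else in a structure; in size the members go up to 10 non-hydrogen atoms.

What is the reactant? It is an open chain of three carbons, C8, C7 and C6, with the double bond between C7 and C6. C8 is the carbon of a cyano group and is bonded to C7. C7 also bears the amino nitrogen N9 and carries no hydrogen. C6 bears one hydrogen and a second amino group. Each carbon of the double bond therefore bears a nitrogen, and the cyano group stands on C7 alone. No charge is drawn anywhere in this molecule.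

Which bonds change between the labelled atoms? C6-C8 forms and C7-C8 breaks, both in the same step. C7-N9 rises to a double bond, and C7-C6 drops to a single bond.

What is new in the product, `N#[C:8][CH:6](N)[C-:7]=[NH2+:9]`? C6 is now a saturated carbon that bears a hydrogen, an amino group, the cyano group and C7. C7 has two neighbours, C6 and N9, and a formal negative charge. N9 bears two hydrogens and a formal positive charge, and the two formal charges stand on neighbouring atoms.

The two barriers told here count from the minimum at the reactant end of the path; in this class one molecule passes through the saddle point; all at B3LYP-D3(BJ)/def2-SVP, geometries and harmonic frequencies too, as an ideal gas at 298.15 K and 1 atm. Three terms lead from the electronic barrier to the free energy of activation: zero-point energy, thermal enthalpy, and minus the temperature times the entropy, each as a change. In free energy the barrier of this step reads 65.9 kcal/mol, in electronic energy 67.2 kcal/mol: they differ by the correction, -1.3 kcal/mol. Among 110 steps of this class the correction runs from -2.5 kcal/mol to -0.8 kcal/mol in four cases of five, with -1.6 kcal/mol as its median; the step told here lies inside that range. With 1.6 kcal/mol taken off, the electronic barrier met the barrier in free energy within 0.9 kcal/mol in at least four of five counted steps; the same serves for a further step of the class. The rule's answer for this step is 65.6 kcal/mol, the calculated barrier 65.9 kcal/mol; they part by 0.3 kcal/mol: inside the margin.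

How often such an estimate holds was counted on some computed cases of the class; for further cases it may hold less often.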